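How high is the barrier of this step, and which of its several numbers should I quote?

Take the drawing first: `C[Si](C)(C)[N:7]=[N+:2]=[N-:1].COCC[C:4]#[CH:9]>>COCC[c:4]1[n:7]([Si](C)(C)C)[n:2][n:1][cH:9]1`. N7 of the azide carries the trimethylsilyl group, and N1 is the terminal nitrogen, drawn with the negative charge. C4 of the alkyne carries the methoxyethyl chain, and C9 carries a hydrogen. N7-C4 forms and N1-C9 forms, so a ring of five atoms closes.

The step drawn here, read from left to right, is a 1,3-dipolar cycloaddition of an azide to an alkyne.

A forecaster would start from these structures alone. The forecaster reasoned that both partners were electronically ordinary. It reasoned that the ether oxygen was too remote to polarise the triple bond. It thought the silyl group would do little to disturb the azide's frontier orbitals. The forecaster concluded that a plain azide and a plain alkyne would react slowly and need heating. It expected the silyl group beside the chain to add a little to the barrier. The forecaster reasoned that the new sigma bonds would outweigh the pi bonds lost. It expected the new ring to add further gain. It thought the silyl group beside the chain in the product would give some of that back.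

Now we need a common footing for the numbers. To begin with, the level is ωB97M-V/def2-TZVP//B3LYP-D3(BJ)/def2-SVP in the gas phase, the energies are given in electronic energy and a barrier is counted from the separated molecules, unless something else is named. On that footing, the calculation gives a barrier that comes to 23.2 kcal/mol in electronic energy above the separated molecules at ωB97M-V/def2-TZVP//B3LYP-D3(BJ)/def2-SVP in the gas phase. The blind forecast of 28.0 kcal/mol for the barrier in electronic energy above the separated molecules at ωB97M-V/def2-TZVP//B3LYP-D3(BJ)/def2-SVP in the gas phase came out 4.8 kcal/mol too high.

Your question is really about what comes next, so let us take one choice at a time. Every number below belongs to the same saddle point and the same starting molecules. Zero-point energy is the vibrational energy that a molecule keeps even in its lowest state. With that term included, the step has a barrier that comes to 24.3 kcal/mol in electronic energy with zero-point energy above the separated molecules at ωB97M-V/def2-TZVP//B3LYP-D3(BJ)/def2-SVP in the gas phase. The next rung of the ladder is a barrier that comes to 23.7 kcal/mol in enthalpy above the separated molecules at ωB97M-V/def2-TZVP//B3LYP-D3(BJ)/def2-SVP in the gas phase. One rung on stands a barrier that comes to 37.9 kcal/mol in free energy (harmonic, 1 atm) above the separated molecules at ωB97M-V/def2-TZVP//B3LYP-D3(BJ)/def2-SVP in the gas phase. A different treatment of the low modes brings a barrier that comes to 38.5 kcal/mol in free energy (low modes after Grimme, 1 atm) above the separated molecules at ωB97M-V/def2-TZVP//B3LYP-D3(BJ)/def2-SVP in the gas phase.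

The final choice is the standard state. In the harmonic treatment, that choice brings a barrier that comes to 36.0 kcal/mol in free energy (harmonic, 1 M) above the separated molecules at ωB97M-V/def2-TZVP//B3LYP-D3(BJ)/def2-SVP in the gas phase. With the low modes treated as well, the step has a barrier that comes to 36.6 kcal/mol in free energy (low modes after Grimme, 1 M) above the separated molecules at ωB97M-V/def2-TZVP//B3LYP-D3(BJ)/def2-SVP in the gas phase.

That leaves the place where the step leads. The two sides differ by a -67.9 kcal/mol reaction energy in electronic energy between the separate, relaxed molecules of the two sides at ωB97M-V/def2-TZVP//B3LYP-D3(BJ)/def2-SVP in the gas phase. The blind forecast of -52.0 kcal/mol for the reaction energy in electronic energy between the separate, relaxed molecules of the two sides at ωB97M-V/def2-TZVP//B3LYP-D3(BJ)/def2-SVP in the gas phase came out 15.9 kcal/mol too high. The path carries a -61.2 kcal/mol reaction energy in electronic energy between the minima at the two ends of the path at ωB97M-V/def2-TZVP//B3LYP-D3(BJ)/def2-SVP in the gas phase. The same path carries a -58.6 kcal/mol reaction energy in electronic energy between the minima at the two ends of the path at B3LYP-D3(BJ)/def2-SVP in the gas phase.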